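What barrier and what transition state does the step `CC[n:6]1[n:3][c:1](-c2ccc(C(=O)OC)cc2)[o:4][c:8]1=O>>CC[N-:6][N+:3]#[C:1]c1ccc(C(=O)OC)cc1.O=[C:8]=[O:4]` have? The step drawn here, read from left to right, is a loss of carbon dioxide from a 1,3,4-oxadiazol-2(3H)-one to a nitrile imine.

The forecaster could see the structures, the bonds that change, the level and the medium, and it could see no number of the calculation. The reactant `CC[n:6]1[n:3][c:1](-c2ccc(C(=O)OC)cc2)[o:4][c:8]1=O` is a five-membered ring of N6, N3, C1, O4 and C8. C1 carries the aryl group with its para ester group, N6 carries the ethyl group, and C8 carries the exocyclic oxygen. C1-O4 and N6-C8 break in the same step. O4 leaves with C8 as `O=C=O`, while N6, N3 and C1 stay joined as the chain of `CC[N-][N+]#Cc1ccc(C(=O)OC)cc1`.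

The forecaster reasoned that the two ring bonds would differ. It reasoned that N6-C8 would be strengthened as a nitrogen-carbonyl bond and would stay short. The forecaster thought that C1-O4 would give way more readily as an ester-type bond and would stretch further. The forecaster reasoned that the para ester group should ease that cleavage slightly. The forecaster thought the nitrile imine would be a high-energy product, and it reasoned that the stabilization of the ring would have to be paid for before the release of carbon dioxide could help. The barrier should carry that cost. The forecaster pictured a transition state with both bonds stretched but neither severed, and it concluded that the transition state would be central.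

The calculation locates a saddle point with a single imaginary frequency of 222i cm-1, and the path has a single stage. C1-O4 makes up 71% of the stretching of the two breaking bonds in the imaginary mode, and N6-C8 makes up 29% of the stretching of the two breaking bonds in the imaginary mode.

Take C1-O4. The optimised geometries have C1-O4 measuring 1.36 Å at the reactant end of the path and C1-O4 measuring 2.47 Å at the transition state. The forecast of 2.05 Å for C1-O4 was 0.42 Å too short.

Now N6-C8. The same two geometries have N6-C8 measuring 1.38 Å at the reactant end of the path and N6-C8 measuring 1.67 Å at the transition state. The forecast of 1.80 Å for N6-C8 was 0.13 Å too long, which counts as a hit.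

Next comes the electronic structure of the saddle point. The charges are IAO charges and the bond orders are of Wiberg's kind, in the IAO basis, at B3LYP-D3(BJ)/def2-SVP. The two bonds that open the ring show a C1-O4 bond order of 0.12 at the transition state beside an N6-C8 bond order of 0.61. Bonds that stay within the fragments carry a C1-N3 bond order of 2.21, a C8-O4 bond order of 1.58 and an N3-N6 bond order of 1.27. The ring oxygen has a charge of -0.31 e on O4 at the reactant end of the path and a charge of -0.53 e on O4 at the transition state. At the carbon bearing the aryl group stand a charge of 0.30 e on C1 at the reactant end of the path and a charge of 0.23 e on C1 at the transition state.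

In terms of progress, C1-O4 stands at 89% of its change in bond order, and N6-C8 stands at 48% of its change in bond order. The two breaking bonds have made 68% of their change in bond order on average, with a synchronicity of 0.70 at the transition state. At the transition state, N6-C8 is less advanced than C1-O4. The blind forecast that the transition state would be central does not hold: the transition state is late.

That leaves the energy of the step. Energies are given in free energy (harmonic, 1 atm) at ωB97M-V/def2-TZVP//B3LYP-D3(BJ)/def2-SVP in the gas phase, unless something else is named, and a barrier is counted from the reactant at its lowest located minimum. For the whole step the calculation finds a reaction energy of 37.8 kcal/mol in free energy (harmonic, 1 atm) between the separate, relaxed molecules of the two sides at ωB97M-V/def2-TZVP//B3LYP-D3(BJ)/def2-SVP in the gas phase. In the calculation the climb comes out as a 56.7 kcal/mol barrier in free energy (harmonic, 1 atm) above the reactant at its lowest located minimum at ωB97M-V/def2-TZVP//B3LYP-D3(BJ)/def2-SVP in the gas phase. The blind forecast of 36.0 kcal/mol for the barrier in free energy (harmonic, 1 atm) above the reactant at its lowest located minimum at ωB97M-V/def2-TZVP//B3LYP-D3(BJ)/def2-SVP in the gas phase was 20.7 kcal/mol too low.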